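The forecaster saw the two drawn structures, the list of bonds that change, and the method to be used; it saw no energy, no distance and no bond order. The reactant `C=[N:7][C:5]1(N)CC[CH2:8][O:9]1` is a five-membered ring in which C5 carries the ring oxygen O9, a free amino group and the imine nitrogen N7. The product `C=[N:7][CH2:8]CC[C:5](N)=[O:9]` is an open chain. Going from one to the other, C8-N7 forms, C8-O9 breaks and C5-N7 breaks, and in the drawing C5-O9 rises to a double bond. The reacting atoms N7, C5, O9 and C8 close a ring of four atoms at the transition state.

From these structures the forecaster reasoned that the groups around the reacting atoms would pull in opposite directions. It thought that the amino group on C5 would support the emerging amide carbon, so that C5-N7 should lengthen readily. The forecaster therefore expected this bond to be clearly stretched at the saddle point yet still in contact. The forecaster judged N7 to be a weak nucleophile that would have to approach C8 from an awkward direction. It expected the displacement at this saturated carbon to be the costly part, and it expected C8-N7 to be still long at the saddle point. The forecaster concluded that the four-centred geometry and the weak nucleophile should make the barrier high. Since the breaking and forming distances should be alike, the forecaster expected a central transition state.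

The optimised saddle point has a single imaginary frequency of 549i cm-1. For the new bond to nitrogen it shows a C8-N7 distance of 2.11 Å at the transition state, against a C8-N7 distance of 1.45 Å at the product end of the path. The blind forecast of 2.12 Å for C8-N7 at the transition state was 0.01 Å too long, which counts as a hit. The bond that releases N7 from C5 starts from a C5-N7 distance of 1.48 Å at the reactant end of the path and stands at a C5-N7 distance of 1.53 Å at the transition state. On this length, the forecast of 1.98 Å for C5-N7 was 0.45 Å too long. The ring bond to oxygen goes from a C8-O9 distance of 1.43 Å at the reactant end of the path to a C8-O9 distance of 2.19 Å at the transition state.

How far each bond has come can also be asked of the bond orders; the bond orders are of Wiberg's kind, in the IAO basis and the charges are IAO charges, at B3LYP-D3(BJ)/def2-SVP. In the calculation, C8-O9 has made 62% of its change in bond order at the transition state, and C8-N7 has made 38% of its change in bond order. For the third bond, C5-N7 has made 14% of its change in bond order. The same contrast appears in the raw values: the bond order of C8-O9 at the transition state, 0.37, is smaller than that of C5-N7, 0.80. Along the reaction coordinate, along the path C8-O9 changes before C5-N7, and the path has a single stage. On average the three forming and breaking bonds stand at 38% of their change in bond order at the transition state. As to where the saddle point lies, the blind forecast that the transition state would be central does not hold: the transition state is early.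

There remain the energies, for which the level is M06-2X/def2-TZVP//B3LYP-D3(BJ)/def2-SVP in the gas phase and the energies are given in electronic energy, unless something else is named; a barrier is counted from the minimum at the reactant end of the path. The step comes with a reaction energy of -17.9 kcal/mol in electronic energy between the minima at the two ends of the path at M06-2X/def2-TZVP//B3LYP-D3(BJ)/def2-SVP in the gas phase. Across the three methods, the barrier in electronic energy above the minimum at the reactant end of the path in the gas phase, always with the saddle point and the minima on both sides as optimised at B3LYP-D3(BJ)/def2-SVP, comes to 70.9 kcal/mol at B3LYP-D3(BJ)/def2-SVP, 74.8 kcal/mol at ωB97M-V/def2-TZVP and 78.2 kcal/mol at M06-2X/def2-TZVP. The blind forecast of 45.0 kcal/mol for the barrier in electronic energy above the minimum at the reactant end of the path at M06-2X/def2-TZVP//B3LYP-D3(BJ)/def2-SVP in the gas phase was 33.2 kcal/mol too low.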